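Student: How far apart do two kinds of calculation put the barrier of this step, `Cn1[cH:9][cH:2][cH:1][c:8]1N>>CN1[C@@H:9]2[CH:2]=[CH:1][C@:8]12N`, and what should I allow for on a next step of its kind?

Tutor: A carbon-carbon bond forms, an aromatic carbon-carbon bond becomes a double bond, two aromatic carbon-carbon bonds become single bonds and two aromatic carbon-nitrogen bonds become single bonds: this pattern the step shares with the other members of its class, steps that start from one molecule, all from two public data sets, all recomputed alike. Of a structure only the changing bonds, and which of them have an atom in common, decide on membership; 9 non-hydrogen atoms is the largest member's size.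

Start with the groups on the drawing. The reactant is a pyrrole, an aromatic five-membered ring whose nitrogen carries a methyl group. C8 and C9 are the two ring carbons bonded to that nitrogen. C8 carries an amino group and no hydrogen, while C9 carries one hydrogen. C2 and C1 complete the ring, each with one hydrogen, C2 bonded to C9 and C1 bonded to C8.

Drawn with alternating bonds, the ring has double bonds at C9-C2 and C1-C8 and a single bond at C2-C1. The new bond, C9-C8, forms across the ring between the two carbons flanking the nitrogen. C9-C2 drops to a single bond, C1-C8 drops to a single bond, and C2-C1 rises to a double bond.

The product has two new rings sharing C9-C8: a three-membered ring of the nitrogen, C9 and C8, and a four-membered ring of C9, C2, C1 and C8. C8 and C9 now each have four neighbours, among them the amino group on C8 and the hydrogen on C9.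

Barriers from the minimum at the reactant end of the path, in electronic energy, in the gas phase, on geometries optimised at B3LYP-D3(BJ)/def2-SVP. This step's barrier reads 98.2 kcal/mol at B3LYP-D3(BJ)/def2-SVP and 94.8 kcal/mol at ωB97M-V/def2-TZVP, a move by -3.4 kcal/mol. That move has a median of -2.7 kcal/mol in its class (60 steps computed alike) and runs from -3.5 kcal/mol to -1.8 kcal/mol in eight of ten: this step lies inside that span. Take the barrier at B3LYP-D3(BJ)/def2-SVP of a next step computed alike and add the median of its class; the barrier at ωB97M-V/def2-TZVP should lie within 0.9 kcal/mol of that: it held in eight of ten or more of these steps. This step's own barriers, 98.2 kcal/mol at B3LYP-D3(BJ)/def2-SVP and 94.8 kcal/mol at ωB97M-V/def2-TZVP, differ by 3.4 kcal/mol; adding the median gives 95.5 kcal/mol and leaves 0.7 kcal/mol: within the allowance. The 60 steps counted include this step.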